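`[H]/[N:6]=[CH:2]/[CH:4]=[CH:8]/N.C[CH3:7]`

Let us begin with what we can read off the board. One partner is built on the chain N6, C2, C4, C8: the nitrogen N6 carries one hydrogen and a double bond to C2, C2 is joined to C4, and C4 carries a double bond to C8. The amino group sits on C8, at the far end of that chain from N6. The other partner is ethane, and we pick out one of its carbons as C7, which bears a methyl group and the hydrogen H7. We write the whole thing down before we say anything about it: `[H]/[N:6]=[CH:2]/[CH:4]=[CH:8]/N.C[CH3:7]>>C[CH2:7][CH:8](N)/[CH:4]=[CH:2]\[NH2:6]`.

Now we go across the arrow. Two bonds form, C8-C7 and N6-H7, and one breaks, C7-H7. In the chain, N6-C2 drops to a single bond, C4-C2 rises to a double bond, and C8-C4 drops to a single bond. So C8 ends up holding the amino group and an ethyl group, and N6 ends up with two hydrogens. The reacting atoms C7, H7, N6, C2, C4 and C8 form a ring of six atoms in the transition state.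

What should we make of this from the structures alone? A forecaster who saw only these drawings would fix on C7-H7. The forecaster reasoned that a strong, nonpolar carbon-hydrogen bond of an alkane had to break with no adjacent pi system to help the departing hydrogen. The forecaster thought that the only compensation would be the formation of N6-H7 and C8-C7. The forecaster concluded that the barrier should approach the cost of breaking such a bond with partial recovery. The forecaster expected N6-H7 to change ahead of C8-C7, since it judged the hydrogen the most mobile atom and the nitrogen the most electronegative acceptor. It argued that C8 would become electrophilic only once the imine nitrogen had been protonated. To the forecaster the transition state should lie centrally overall. It pictured two stages on the path, with a distinct second phase in which C8-C7 would close beyond the single transition state.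

Now we turn to the calculation and set the terms for everything that comes. What follows is electronic energy at B3LYP-D3(BJ)/def2-SVP in the gas phase wherever nothing else is named, with each barrier counted from the complex of the two partners. The bond orders are of Wiberg's kind, in the IAO basis.

We mark three bonds on the board, C8-C7, N6-H7 and C7-H7, and keep our eyes on them from here on. Where do the atoms stand at our opening mark? 1% into the stretch of the path in which the bonds change, the electronic energy at B3LYP-D3(BJ)/def2-SVP in the gas phase stands at 12.1 kcal/mol above the complex of the two partners; C8-C7 is 2.73 Å long (bond order 0.02), N6-H7 is 1.83 Å long (0.08), C7-H7 is 1.11 Å long (0.87).

Now we look for the top of the climb. Where on the way does it sit? The transition state lies at 38% of the stretch of the path in which the bonds change. On the placing of that saddle point, the blind forecast that the transition state would be central holds: judged by how far the bond changes have come, the transition state is central. And how high is it? The climb comes out as a 41.7 kcal/mol barrier in electronic energy above the complex of the two partners at B3LYP-D3(BJ)/def2-SVP in the gas phase. Beside it stands a 46.9 kcal/mol barrier in electronic energy above the complex of the two partners at ωB97M-V/def2-TZVP//B3LYP-D3(BJ)/def2-SVP in the gas phase. On the height, the blind forecast of 58.0 kcal/mol for the barrier in electronic energy above the complex of the two partners at B3LYP-D3(BJ)/def2-SVP in the gas phase lies 16.3 kcal/mol over the calculated value.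

What do the three bonds look like against each other at the top? At the transition state, C7-H7 and N6-H7 are about equally far along. At the transition state, C8-C7 is less advanced than N6-H7, and at the transition state, C8-C7 is less advanced than C7-H7.

We now follow the hydrogen on its way from C7 to N6. C7-H7 is half changed at 32% of the stretch of the path in which the bonds change, and N6-H7 is half changed at 32% of that stretch. Along the path C7-H7 and N6-H7 change together. We turn to the new carbon-carbon bond, where C8-C7 is half changed at 51% of the stretch of the path in which the bonds change. On the sequence of events, the blind forecast that N6-H7 would change before C8-C7 along the path holds: along the path C8-C7 lags behind N6-H7. Along the path C8-C7 lags behind C7-H7. How many stages does the path have? The blind forecast that the path would run in two stages does not hold: the path runs in one stage.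

One more mark remains on the board, at the far edge of the stretch. We look at the same three bonds there. 99% into the stretch of the path in which the bonds change, the electronic energy at B3LYP-D3(BJ)/def2-SVP in the gas phase stands at 12.5 kcal/mol above the complex of the two partners; C8-C7 is 1.82 Å long (bond order 0.87), N6-H7 is 1.01 Å long (0.89), C7-H7 is 2.10 Å long (0.02). At 99% of that stretch the path is not yet at its end: the energy there lies 17.5 kcal/mol above the minimum at the product end of the path. The calculation gives a reaction energy in electronic energy between the minima at the two ends of the path at B3LYP-D3(BJ)/def2-SVP in the gas phase that comes to -5.0 kcal/mol.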